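The drawn reaction `O=[N+]([O-])[C:7]1=[C:5](C(F)(F)F)[C@@:8]2(Cl)[CH:6]=[CH:11][C@@H:2]1[CH2:10][CH2:4]2>>O=[N+]([O-])[c:7]1[cH:2][cH:11][cH:6][c:8](Cl)[c:5]1C(F)(F)F.[CH2:10]=[CH2:4]` places chlorine on C8 and hydrogen on C2, while the ring neighbours C5 and C7 carry a trifluoromethyl group and a nitro group. The step drawn here, read from left to right, is a retro-Diels-Alder loss of an alkene from a bicyclooctadiene to an arene. The reactant is a bicyclic molecule in which three two-carbon bridges join the bridgehead carbons C8 and C2. One bridge consists of C5 and C7, which are double-bonded to each other; a second consists of C6 and C11, also double-bonded to each other; the third is the saturated pair C4 and C10, both methylene carbons. C5 is attached to the chlorine-bearing bridgehead C8, and C7 to C2. Two molecules stand on the product side. One is a substituted benzene whose ring runs C8, C5, C7, C2, C11, C6, with chlorine, trifluoromethyl and nitro groups on three adjacent carbons and hydrogen on each of the other three. The other is ethene, built from C10 and C4. Two bonds are gone: C8-C4 and C2-C10, each of which joined a bridgehead to a methylene carbon. Every bond on the product side joins two atoms that are already bonded in the reactant. C10-C4 rises to a double bond. C8-C6, C8-C5, C11-C2 and C2-C7 gain double-bond character, and C6-C11 and C7-C5, drawn double in the reactant, become bonds of the benzene ring. C8 and C2 are stereocentres in the reactant, and the benzene product has none. Electronic energies in the gas phase are used throughout; both levels are run on one set of geometries, from B3LYP-D3(BJ)/def2-SVP; a reaction energy is the difference between the separate, relaxed molecules of the two sides. The reaction energy of this step is -4.4 kcal/mol at B3LYP/def2-SVP, 3.7 kcal/mol at B3LYP-D3(BJ)/def2-SVP: a shift of +8.1 kcal/mol; the two levels give the reaction energy opposite signs. Among the 174 steps counted for this class, shifts run from +7.2 kcal/mol to +9.3 kcal/mol in eight cases of ten, with a median of +8.0 kcal/mol; this step, one of those counted, lies inside that span. With a further step of this class in hand, the estimate of the reaction energy at B3LYP-D3(BJ)/def2-SVP is the value at B3LYP/def2-SVP plus 8.0 kcal/mol, give or take 1.3 kcal/mol, as far as that span reaches from the median; the margin tells how well the one level can stand in for the other in this class, not how accurate either is. For this step the rule yields -4.4 kcal/mol plus 8.0 kcal/mol, that is 3.6 kcal/mol, against 3.7 kcal/mol at B3LYP-D3(BJ)/def2-SVP, a gap of 0.1 kcal/mol, inside the margin; taken over unchanged, the value at B3LYP/def2-SVP would lie 8.1 kcal/mol from the one at B3LYP-D3(BJ)/def2-SVP.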